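`C1CC1[C:7]#[N+:3][O-:2].C[C:4](c1c(F)c(F)c(F)c(F)c1F)=[O:5]`

Student: Which bonds have to be made and broken, and between which atoms, when this nitrile oxide adds to this ketone?

Tutor: Start from the drawing, where the labels mark the atoms of C7-O5 and O2-C4, the two bonds to be made: `C1CC1[C:7]#[N+:3][O-:2].C[C:4](c1c(F)c(F)c(F)c(F)c1F)=[O:5]>>C[C@@:4]1(c2c(F)c(F)c(F)c(F)c2F)[O:2][N:3]=[C:7](C2CC2)[O:5]1`.

The step drawn here, read from left to right, is a 1,3-dipolar cycloaddition of a nitrile oxide to a carbonyl group.

The left side holds two molecules. One of them, `[O-:2][N+:3]#[C:7]C1CC1`, is the nitrile oxide: C7 is triply bonded to N3, N3 carries a formal plus charge, and O2, attached to N3, carries a formal minus charge. C7 also bears a cyclopropyl ring. The other molecule, `C[C:4](=[O:5])c1c(F)c(F)c(F)c(F)c1F`, is a ketone: C4 is doubly bonded to O5 and bears a methyl group and a pentafluorophenyl ring, which has a fluorine on each of its five free ring carbons.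

The right side holds one molecule, `C[C@@:4]1(c2c(F)c(F)c(F)c(F)c2F)[O:2][N:3]=[C:7](C2CC2)[O:5]1`, with a five-membered ring that runs through C4, O2, N3 and C7 to O5 and closes back on C4. Two bonds form: C7-O5 and O2-C4. As for your question about breaking, no pair of atoms bonded on the left is parted on the right. C4-O5 drops to a single bond, and C7-N3 drops to a double bond. The product carries no formal charges on N3 and O2. In the product, C4 has four different substituents, namely O2, O5, the methyl group and the pentafluorophenyl ring, and it is drawn with one configuration.

The geometries come from B3LYP-D3(BJ)/def2-SVP and stay the same at both levels; the comparison is of electronic energies in the gas phase; each reaction energy is taken between the separate, relaxed molecules of the two sides.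

This step's reaction energy reads -32.0 kcal/mol at B3LYP-D3(BJ)/def2-SVP and -26.8 kcal/mol at B3LYP-D3(BJ)/def2-TZVP; that is a shift of +5.2 kcal/mol.

Among the 75 steps counted for this class, the median shift is +3.9 kcal/mol, with eight of ten between +2.8 kcal/mol and +4.9 kcal/mol; among those counted, this step lies over that span.

As to a further step of the class, the reaction energy at B3LYP-D3(BJ)/def2-TZVP is estimated as the one at B3LYP-D3(BJ)/def2-SVP plus 3.9 kcal/mol, usually to within 1.1 kcal/mol, as far as that span reaches from the median; what the margin covers is the shift's spread among the counted steps, not the error of either level.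

For this step the rule yields -32.0 kcal/mol plus 3.9 kcal/mol, that is -28.1 kcal/mol, where B3LYP-D3(BJ)/def2-TZVP gives -26.8 kcal/mol; the difference, 1.3 kcal/mol, is outside the margin; taken over unchanged, the value at B3LYP-D3(BJ)/def2-SVP would lie 5.2 kcal/mol from the one at B3LYP-D3(BJ)/def2-TZVP.

How often such an estimate holds was counted on some computed cases of the class; for further cases it may hold less often.

This step's reaction energy is better taken from ωB97M-V/def2-TZVP, which on the same geometries gives -39.7 kcal/mol.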